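`C[C:3](=[O:7])/[CH:8]=[CH:6]\[O:4][CH:9]=O>>C/[C:3]([O:7][CH:9]=O)=[CH:8]/[CH:6]=[O:4]`

`CC(=O)c1ccc([C:9](=O)[O:4]/[CH:6]=[CH:8]\[C:3](C)=[O:7])cc1>>CC(=O)c1ccc([C:9](=O)[O:7]/[C:3](C)=[CH:8]\[CH:6]=[O:4])cc1`

As drawn, from left to right, either reaction is a 1,5-shift of an acyl group between the two oxygens of an enol ester of a 1,3-dicarbonyl compound.

The single change between the two structures is the group on C9: a hydrogen atom in the hydrogen member, a 4-acetylphenyl group in the 4-acetylphenyl member. Everything else in the two reactants is drawn alike. Start at the methyl ketone end: C3 carries the methyl group and the carbonyl oxygen O7, and is bonded to C8. C8 is double-bonded to C6, and C6 carries O4, the ester oxygen that links to C9. C9 has its own carbonyl oxygen, unlabelled. The hydrogen member's reactant is the formate ester of an enol. In the 4-acetylphenyl member's reactant, C9 is bonded to a benzene ring whose para carbon bears a second acetyl group. Bonds, same for both: O7-C9 forms and O4-C9 breaks. Along the chain, C3-C8 rises to a double bond and C6-O4 rises to a double bond, while O7-C3 drops to a single bond and C8-C6 drops to a single bond. The changed group is attached directly to C9, the atom at both of those drawn bond changes, and stays on it throughout. Products: C3 now holds the methyl group and O7, which is the ester oxygen on C9, and C6 with O4 is an aldehyde group. The unlabelled carbonyl oxygen on C9 and the ring with its acetyl group are drawn the same on both sides.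

Both members' barriers are counted from the reactant at its lowest located minimum; the energies at both levels rest on the geometries optimised at B3LYP-D3(BJ)/def2-SVP; two barriers that lie 1.0 kcal/mol or less apart count as too close to call; the kind of energy and the medium stay the same throughout: electronic energy, in the gas phase.

The hydrogen member comes to a barrier of 14.5 kcal/mol at B3LYP-D3(BJ)/def2-SVP, the 4-acetylphenyl member to one of 18.9 kcal/mol, a gap of 4.4 kcal/mol with the hydrogen member as the lower.

At ωB97M-V/def2-TZVP one finds a barrier of 15.9 kcal/mol for the hydrogen member and of 20.0 kcal/mol for the 4-acetylphenyl member; the gap is 4.1 kcal/mol, and the lower barrier is the hydrogen member's.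

The change from B3LYP-D3(BJ)/def2-SVP to ωB97M-V/def2-TZVP moves the hydrogen member's barrier by +1.4 kcal/mol and the 4-acetylphenyl member's by +1.1 kcal/mol; the gap, the 4-acetylphenyl member's barrier less the hydrogen member's, goes from +4.4 kcal/mol to +4.1 kcal/mol: a move of 0.3 kcal/mol.

With 311 pairs of 235 reactions of this class counted, 1.9 kcal/mol is the median size of a barrier's move and 0.4 kcal/mol that of a gap's; eight of ten gaps move by 0.8 kcal/mol or less; 175 of the pairs have a gap that is called at B3LYP-D3(BJ)/def2-SVP: at ωB97M-V/def2-TZVP the order is kept in 146 of these, turned round in none and too close to call in 29; the count holds this pair too.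

As for a further pair of this class, the gap at B3LYP-D3(BJ)/def2-SVP stands for the gap at ωB97M-V/def2-TZVP, give or take 0.8 kcal/mol in eight cases of ten; a barrier by itself moves by 1.9 kcal/mol in the median, at least twice as far as a gap (0.4 kcal/mol); the 0.8 kcal/mol comes from the spread of the gaps' moves and holds nothing of the error of either level.

This pair's gap moves by 0.3 kcal/mol, within the 0.8 kcal/mol that eight of ten keep; the pair's order holds: the hydrogen member has the lower barrier at B3LYP-D3(BJ)/def2-SVP and at ωB97M-V/def2-TZVP.

How often such an estimate holds was counted on some computed cases of the class; for further cases it may hold less often.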